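`C[Si](C)(C)C/C=[C:2]1\[CH2:3][C:8](=O)[O:9]1`

The bonds to watch are C3-C2 and C8-O9, in this scheme: `C[Si](C)(C)C/C=[C:2]1\[CH2:3][C:8](=O)[O:9]1>>C[Si](C)(C)CC=[C:2]=[O:9].O=[C:8]=[CH2:3]`. The step drawn here, read from left to right, is a [2+2] cycloreversion of a 4-alkylidene beta-lactone to two ketenes.

On the left stands one molecule, `C[Si](C)(C)C/C=[C:2]1\[CH2:3][C:8](=O)[O:9]1`, a four-membered lactone with a carbon-carbon double bond hanging off the ring. Its ring atoms in order are C2, C3, C8 and O9. C2 is the ring end of that outer double bond, and the other alkene carbon carries a trimethylsilylmethyl group and one hydrogen. C3 is a ring methylene with two hydrogens, C8 is the lactone carbonyl carbon, and O9 is the ring oxygen. C3-C2 breaks and C8-O9 breaks, on opposite edges of the ring. As drawn, no bond forms between atoms that were unbonded on the left. C3-C8 rises to a double bond, and O9-C2 rises to a double bond. On the right stand two molecules. C2 and O9 end up in `C[Si](C)(C)CC=[C:2]=[O:9]`, the ketene that carries the silicon chain, with C2 as its central carbon and O9 as its oxygen. C3 and C8 end up in `O=[C:8]=[CH2:3]`, the plain ketene, with C3 as its methylene end, C8 as its central carbon and the old carbonyl oxygen on C8.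

A single level serves throughout, B3LYP-D3(BJ)/def2-SVP in the gas phase, for geometries and harmonic frequencies too; throughout this class one molecule becomes two; each reaction energy is the difference between the separate, relaxed molecules of the two sides: what the product side has, less what the reactant side has. A correction of -5.2 kcal/mol leads from this step's reaction energy of 30.1 kcal/mol in electronic energy to 24.9 kcal/mol with zero-point energy. Every vibration keeps some energy even at absolute zero, its zero-point energy; one molecule ends as two, so some vibrations have turned into free motion, and the product side holds less zero-point energy. Leaving the class aside and counting all 8,144 computed steps in which one molecule becomes two, none larger than 24 non-hydrogen atoms, the middle one of the corrections is -3.8 kcal/mol; four in five stay between -5.0 kcal/mol and -2.4 kcal/mol; a step of an unknown class can go by this: take 3.8 kcal/mol off its electronic reaction energy, give or take 1.4 kcal/mol. The 54 steps counted for this class have their median correction at -4.9 kcal/mol, and four in five of the corrections lie between -5.3 kcal/mol and -4.5 kcal/mol; this step's own correction lies inside that range. The class's rule gives a further step's reaction energy with zero-point energy as its electronic reaction energy less 4.9 kcal/mol, give or take 0.4 kcal/mol, that range's farthest reach from its median; it is the correction's spread that the margin measures: how accurate the reaction energy is at this level is another matter. Worked on this step, the rule by the count of molecules gives 26.3 kcal/mol; computed: 24.9 kcal/mol; 1.4 kcal/mol apart, inside the count's margin of 1.4 kcal/mol. Worked with the class's median, 30.1 kcal/mol less 4.9 kcal/mol comes to 25.2 kcal/mol, 0.3 kcal/mol from the computed 24.9 kcal/mol, inside the class's margin of 0.4 kcal/mol; here the class's rule comes nearer.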